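The forecaster saw the drawn structures, the list of bonds that change, and the level and medium of the calculation; it saw no number. The reactant is `C[C:3](C(N)[CH:1]=[O:7])([OH:5])[C:6](=O)O` and the product is `C[C:3](C(N)[CH:1]([OH:7])[C:6](=O)O)=[O:5]`. Read off these drawings, C3 carries a methyl group, the hydroxyl group with O5 and H5, and the carboxyl carbon C6. The amino-bearing carbon joins C3 to the aldehyde carbon C1, which is doubly bonded to O7. Between reactant and product, C6-C3 breaks and C1-C6 forms. Likewise O5-H5 breaks and O7-H5 forms. In the drawings C3-O5 rises to a double bond and C1-O7 drops to a single bond. The product is one molecule.

The forecaster reasoned that the carboxyl carbon would have to bridge two carbons that are not neighbours. It pictured this bridge as a tight arrangement. The proton was thought to have a comfortable arrangement at its disposal, so the forecaster judged that the proton transfer would not be the costly part. The cost was expected to come from cleaving a carbon-carbon single bond while the migrating carbon is only partly bonded at both ends. The forecaster held that the carboxyl carbon would be a reluctant migrating group. It thought that the amino group would give no help. On the other side the forecaster assumed a real driving force. A high barrier was therefore expected. For the geometry, the forecaster expected the forming C1-C6 contact to be still long at the saddle point. The proton was expected to sit roughly equally distant from the two oxygens. The forecaster concluded that the transition state should be central.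

Now the geometry of the saddle point. The calculation gives 2.12 Å for C1-C6 and 1.48 Å for O7-H5 and 2.34 Å for C6-C3 and 1.06 Å for O5-H5 at the transition state, and the reacting atoms form a ring of six atoms. For what follows, charges are IAO charges and bond orders are Wiberg bond orders in the IAO basis, at B3LYP-D3(BJ)/def2-SVP on the data set's geometries. For the carbon shift the calculation finds that C6-C3 stands at 75% of its change in bond order at the transition state, and that C1-C6 stands at 39% of its change in bond order. For the proton it finds that O5-H5 stands at 27% of its change in bond order, and that O7-H5 stands at 27% of its change in bond order. Over all four bonds, the four forming and breaking bonds have made 42% of their change in bond order on average.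

The energies need a convention: the level is B3LYP-D3/TZVP in the gas phase and the energies are given in electronic energy, unless something else is named; a barrier is counted from the reactant as the data set optimised it on its own. The energies are the RGD1 data set's own, at B3LYP-D3/TZVP; the set assigned the saddle point to this reaction with a trained classifier and reports no path followed from it at a DFT level; bond orders and charges are ours, at B3LYP-D3(BJ)/def2-SVP on the data set's geometries. The calculation gives a barrier of 53.3 kcal/mol in electronic energy at B3LYP-D3/TZVP in the gas phase (above the reactant as the data set optimised it on its own). Between the two sides it gives a reaction energy of -3.5 kcal/mol in electronic energy at B3LYP-D3/TZVP in the gas phase (between the molecules of the two sides, each as the data set optimised it on its own). For the back reaction it gives a 56.9 kcal/mol reverse barrier in electronic energy at B3LYP-D3/TZVP in the gas phase (above the product as the data set optimised it on its own).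

The verdicts come guess by guess. On the height of the barrier: the blind forecast of 45.0 kcal/mol for the barrier in electronic energy at B3LYP-D3/TZVP in the gas phase (above the reactant as the data set optimised it on its own) came out 8.3 kcal/mol too low. On the new carbon-carbon contact: the blind forecast of 2.10 Å for C1-C6 at the transition state came out 0.02 Å too short, which counts as a hit. On the proton and its new oxygen: the forecast of 1.20 Å for O7-H5 came out 0.28 Å too short. On the position of the saddle point: the blind forecast that the transition state would be central holds: the saddle point is central.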